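The bonds at stake in `C[Si](C)(C)C[C@H:5]1[CH:8]=[CH:1][CH2:4][C:3](=O)[O:2]1` are C4-C3 and C5-O2: both have to break, and neither new partner is an atom from outside the molecule. Reading round the ring from O2 gives C5, C8, C1, C4 and C3, which makes six ring atoms. C5 carries the trimethylsilylmethyl group and is a stereocentre, C8 and C1 share the ring double bond, C4 is a methylene group, and C3 carries the carbonyl oxygen. Each breaking bond ends at an atom of the departing fragment: C3 loses C4, and O2 loses C5. C3, O2 and the carbonyl oxygen leave as `O=[C:3]=[O:2]`. O2-C3 rises to a double bond. The four carbons that remain, C5, C8, C1 and C4, form a diene: C8-C5 and C4-C1 each rise to a double bond, and C1-C8 drops to a single bond.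

The fork lies at C8-C5, and both routes break the same two bonds. On the Z-alkene path, `C[Si](C)(C)C[C@H:5]1[CH:8]=[CH:1][CH2:4][C:3](=O)[O:2]1>>C[Si](C)(C)C/[CH:5]=[CH:8]\[CH:1]=[CH2:4].O=[C:3]=[O:2]`, the trimethylsilylmethyl group and C1 stand on the same side of the new double bond in `C=C/C=C\C[Si](C)(C)C`. On the E-alkene path, `C[Si](C)(C)C[C@H:5]1[CH:8]=[CH:1][CH2:4][C:3](=O)[O:2]1>>C[Si](C)(C)C/[CH:5]=[CH:8]/[CH:1]=[CH2:4].O=[C:3]=[O:2]`, they stand on opposite sides in `[CH2:4]=[CH:1]/[CH:8]=[CH:5]/C[Si](C)(C)C`. Each path is one reaction step, and each has its own transition state. Throughout, the bond orders are of Wiberg's kind, in the IAO basis, at B3LYP-D3(BJ)/def2-SVP. Three questions stand open. How far have C4-C3 and C5-O2 come at each transition state? How high is each barrier? In what do the two transition states differ?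

Begin with the Z-alkene path. Here C4-C3 stands at 33% of its change in bond order at the Z-alkene transition state, and C5-O2 stands at 78% of its change in bond order. Which of the two has come further? For this path, at the Z-alkene transition state, C4-C3 is less advanced than C5-O2.

Now the E-alkene path, from the same reactant. C4-C3 stands at 25% of its change in bond order at the E-alkene transition state, and C5-O2 stands at 74% of its change in bond order. The same question arises for this second route, and at the E-alkene transition state, C5-O2 is further along than C4-C3. Where along each route does the transition state lie? In the calculation, the transition state is central in both paths.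

The next question is the height of the two barriers. For all heights, unless the sentence names something else, read every energy as electronic energy at ωB97M-V/def2-TZVP on geometries from B3LYP-D3(BJ)/def2-SVP in the gas phase and every barrier as measured from the reactant at its lowest located minimum. Set side by side, from the E-alkene path to the Z-alkene path the barrier in electronic energy above the reactant at its lowest located minimum at ωB97M-V/def2-TZVP//B3LYP-D3(BJ)/def2-SVP in the gas phase goes up by 9.9 kcal/mol, from 36.0 kcal/mol to 45.9 kcal/mol. On these barriers, the E-alkene path is favoured over the Z-alkene path, of the paths computed.

What sets the two transition states apart? Begin at the product side: do the two alkenes, each with its carbon dioxide, differ in energy? The reaction energy in electronic energy between the separate, relaxed molecules of the two sides at ωB97M-V/def2-TZVP//B3LYP-D3(BJ)/def2-SVP in the gas phase on the E-alkene path, 2.3 kcal/mol, and that on the Z-alkene path, 2.8 kcal/mol, are about the same. Next comes the carbon-carbon bond that breaks at C3, and how far has it come on each path? The share of its change in bond order that C4-C3 has made at the Z-alkene transition state, 33%, is larger than that at the E-alkene transition state, 25%. And the carbon-oxygen bond that breaks at C5? The share of its change in bond order that C5-O2 has made at the E-alkene transition state, 74%, and that at the Z-alkene transition state, 78%, are about the same. For the pair of breaking bonds, the mean share of their change in bond order that the two breaking bonds have made at the E-alkene transition state, 50%, is smaller than that at the Z-alkene transition state, 56%. How evenly do the two bonds move on each path? The synchronicity at the Z-alkene transition state, 0.59, is larger than that at the E-alkene transition state, 0.50. A final look goes to the level on which the geometries were optimised: the barrier in electronic energy above the reactant at its lowest located minimum at B3LYP-D3(BJ)/def2-SVP in the gas phase on the E-alkene path, 30.0 kcal/mol, is lower than that on the Z-alkene path, 39.3 kcal/mol.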